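I start from `C[C:5](=[CH2:10])[NH:1]N.[O:14]=[CH2:2]>>C/[C:5]([CH2:10][O:14][CH3:2])=[N:1]\N`, the first reaction, and `C/[CH:11]=[CH:13]\O.N[NH:3][CH:9]=O>>C[C@@H:11]([CH:9]=O)[C@H:13](O)[NH:3]N`, the second reaction. Between the hydrogen shift from a hydrazine nitrogen onto formaldehyde and the insertion of an enol's double bond into the nitrogen-carbon bond of formyl hydrazine, which barrier is the higher, and what happens to the gap between them on the way from electronic energy to free energy?

I take the first reaction now, one atom at a time. The left-hand molecule is an alkenyl hydrazine. Its nitrogen N1 carries one hydrogen, H1, and an amino group. N1 also sits on C5. C5 carries a methyl group and stands in a double bond to the methylene end C10. Its partner is formaldehyde, with O14 doubly bonded to C2. That is the whole left side.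

Next I read the right-hand side. C10 is a methylene now, joined to O14. O14 is joined to C2. C2 has become a methyl group, with the former H1 among its hydrogens. N1 keeps its amino group and carries no hydrogen at all. Reading along the product, I pass C2, O14, C10 and C5, and from C5 I branch to its methyl group and to N1.

Now the bonds. C2-H1 forms. C10-O14 forms. N1-H1 breaks. That is two bonds formed and one broken. Three more change their order. C5-N1 rises to a double bond. C10-C5 drops to a single bond. C2-O14 drops to a single bond. I trace the reacting atoms at the transition state and get a ring of six atoms: N1, H1, C2, O14, C10 and C5. The methyl group on C5 and the amino group on N1 stand outside that ring. What is new at the end is a methoxy group on C10 and a hydrazone at C5. The drawing of the product fixes the arrangement around that new double bond.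

I turn to the second reaction and read it the same way. One molecule is an enol. Its double bond joins C11 and C13. C11 carries a methyl group and one hydrogen. C13 carries a hydroxyl group and one hydrogen. The other molecule is formyl hydrazine. Its nitrogen N3 carries one hydrogen and an amino group, and it is bonded to C9, the carbon of the formyl group.

On the right-hand side, C9 sits on C11. N3 sits on C13, with its hydrogen and its amino group still in place. C13 keeps its hydroxyl group. Reading along the product, I pass the formyl carbon C9, then C11, then C13, then N3 and its amino group.

The bonds again. C11-C9 forms. C13-N3 forms. N3-C9 breaks. C13-C11 drops to a single bond. The reacting atoms at the transition state form a ring of four atoms: C11, C9, N3 and C13. Every hydrogen stands at the end on the atom that carried it at the start. What is new is an aldehyde group on C11, a carbon C13 bearing both a hydroxyl group and a hydrazine nitrogen, and two stereocentres, drawn at C11 and C13.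

Now I compare the two drawings. In each reaction two bonds form and one breaks. In each a carbon-carbon double bond drops to a single bond. Each has a nitrogen bonded to an amino group on both sides of the arrow. The ring of reacting atoms has six members in the first reaction and four in the second reaction. The bond that breaks is a bond to hydrogen in the first reaction and a nitrogen-carbon bond in the second reaction. The carbonyl of formaldehyde is gone in the first reaction, and the formyl group of the second reaction arrives whole on its new carbon. Much else differs in the groups they carry. Reading across the pair, I note that in the first reaction a hydrogen is among the atoms whose bonds form or break, in the second reaction none is; both start from two molecules and end as one; the two are paired because their electronic barriers lie within 5.0 kcal/mol, their heavy atoms within three, they share no molecule and are not of one class.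

The level is ωB97M-V/def2-TZVP on geometries from B3LYP-D3(BJ)/def2-SVP in the gas phase throughout; each barrier is counted from the separated molecules. A frequency calculation at B3LYP-D3(BJ)/def2-SVP gives the zero-point and thermal terms; the temperature is 298.15 K.

From electronic energy to free energy, the first reaction's barrier in kcal/mol reads 42.5 (electronic energy), 41.7 (zero-point energy added), 40.4 (enthalpy), 53.1 (free energy, harmonic, 1 atm), 51.3 (free energy, low modes after Grimme, 1 M).

The second reaction's barrier in kcal/mol: electronic energy 46.8; with zero-point energy 48.5; enthalpy 47.2; free energy (harmonic, 1 atm) 61.9; free energy (low modes after Grimme, 1 M) 60.0.

At 298.15 K a move of the standard state from 1 atm to 1 M takes 1.9 kcal/mol (RT ln 24.46) off both free-energy barriers: two molecules become one saddle point in each reaction. The low modes' treatment after Grimme moves the first reaction's barrier by about 0.0 and the second's by about 0.0 kcal/mol in the last step, apart from the standard state.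

In electronic energy the second reaction's barrier is the higher by 4.3 kcal/mol, in free energy (low modes after Grimme, 1 M) by 8.7 kcal/mol: the gap has grown by 4.4 kcal/mol. Zero-point energy gives -2.5, the step to enthalpy 0.0, the step to free energy -2.0 and the last step +0.1 kcal/mol to the first reaction's barrier less the second's; a plus raises the first reaction's barrier against the second's. No other step moves the gap as far as zero-point energy does; that step leads in 57 of every 100 pairs of this kind (a hydrogen at the changing bonds in one reaction alone; both from two molecules to one) chosen as this one is, computed alike, in which one step leads at all. Zero-point energy shifts the first reaction's barrier by -0.8 and the second reaction's by +1.7 kcal/mol; the lower of the two steps is the first reaction's.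

In the alkenyl hydrazine, N1-H1 sits on the nitrogen between C5 and the amino group. The drawings show ten bonds to hydrogen at the start of the first reaction and ten at the start of the second. The first reaction has ten modes above 2,500 cm-1 in the two separate molecules and nine at the saddle point; the second has ten and ten; in both the first count equals the number of bonds to hydrogen atoms; in the first reaction one bond to hydrogen breaks, N1-H1, and one such mode is missing at the saddle point; in the second reaction none breaks and none is missing. The modes above 2,500 cm-1 move the first reaction's barrier by -4.9 and the second's by -0.8 kcal/mol: the first reaction's part is the lower; all other modes together move the first's by +4.1 and the second's by +2.5 kcal/mol. The zero-point step is the lower where a hydrogen is among the atoms whose bonds form or break, as in 67 of 100 pairs of this kind; here every pair of the kind is counted, whichever step leads, and only the two zero-point steps are compared. The modes above 2,500 cm-1 are the stretches of the bonds to hydrogen; in the first reaction the hydrogen whose bond breaks has no such stretch at the saddle point, and that stretch's zero-point energy comes off the barrier; the modes above 2,500 cm-1 put 4.1 kcal/mol between the two zero-point steps, and all other modes together close 1.6 kcal/mol of that gap again.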